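`c1cc([C@H:9]2[CH:2]=[CH:1][CH2:10][CH:3]=[CH:6]2)co1`

A furan ring sits on C9, and C10 carries only hydrogens, as the drawn step shows: `c1cc([C@H:9]2[CH:2]=[CH:1][CH2:10][CH:3]=[CH:6]2)co1>>c1cc(-[c:9]2[cH:2][cH:1][cH:10][cH:3][cH:6]2)co1.[H][H]`. As drawn, from left to right, this step is a loss of dihydrogen from a cyclohexa-1,4-diene to an arene. The carbocycle of the reactant has six members and two drawn double bonds, and the furan ring on it has five members, one of them oxygen. Walking round that carbocycle from the substituted carbon gives C9, C2, C1, C10, C3, C6, and back to C9. C9 has four single bonds: to C2, to C6, to the furan carbon and to H9. The furan carbon attached to C9 has no bond to the ring oxygen; one ring carbon stands between them on the short way round. C10 is the methylene carbon of the carbocycle, reached from C9 by three bonds in either direction. It bears H10 and one further hydrogen, unlabelled, which stays on C10. C2, C1, C3 and C6 each bear one hydrogen, and these four hydrogens stay in place. C2-C1 and C3-C6 are the two double bonds, with C9 between them on one side and C10 on the other. Two bonds break: H9-C9 and C10-H10. One bond forms: H9-H10, joining the hydrogen from C9 to the hydrogen from C10, and this pair is the dihydrogen on the product side. No carbon-carbon bond forms or breaks. C9-C2, C9-C6, C1-C10 and C10-C3, single as drawn in the reactant, gain double-bond character. C2-C1 and C3-C6 start as double bonds and end as bonds of the benzene ring. That benzene ring is what is new in the product: C9 now bears the furan ring and no hydrogen, and C10 bears one hydrogen. In this class one molecule passes through the saddle point; level, geometries and harmonic frequencies: B3LYP-D3(BJ)/def2-SVP; an ideal gas, 298.15 K, 1 atm; barriers count from the reactant at its lowest located minimum. The Gibbs free energy of activation is the electronic barrier plus the changes in zero-point energy and thermal enthalpy, plus the entropy term, which is minus the temperature times the change in entropy. This reaction's barrier: 44.2 kcal/mol in electronic energy, 39.7 kcal/mol in free energy; the correction is -4.5 kcal/mol. 74 reactions counted for the class: a median correction of -4.0 kcal/mol, four in five between -4.3 kcal/mol and -3.5 kcal/mol; here it lies under that range. What to try on a further reaction of the class: take off 4.0 kcal/mol, allow a margin of 0.5 kcal/mol; at least four cases in five stayed inside that. What the median correction gives here, 40.2 kcal/mol, misses the computed 39.7 kcal/mol by 0.5 kcal/mol: inside the margin; the margin is the longer of that range's two sides from the median, so a reaction beyond the end nearer the median can still lie inside it.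

How often such an estimate holds was counted on some computed cases of the class; for further cases it may hold less often.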